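At the reactant end of the path two molecules stand as a complex, each with its bonds as drawn: the diazo compound `C[CH:6]=[N+:3]=[N-:7]` and the alkene `C[C:4](C1CCC1)=[CH2:5]`. The product drawn from them is `C[C@H:6]1[N:3]=[N:7][CH2:5][C@:4]1(C)C1CCC1`. The step drawn here, read from left to right, is a 1,3-dipolar cycloaddition of a diazo compound to an alkene.

In the diazo compound, C6 carries a methyl group and one hydrogen and is joined by a double bond to N3, which bears the formal positive charge. N3 is in turn double-bonded to the terminal N7, which bears the formal negative charge. In the alkene, C4 carries a methyl group and a cyclobutyl ring and is double-bonded to the methylene end C5.

The product contains a five-membered ring made of three carbons and two nitrogens. Reading round that ring gives C6, N3, N7, C5, C4 and back to C6. C4 keeps its methyl group and its cyclobutyl ring, and C6 keeps its methyl group; both are drawn as stereocentres.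

Two bonds form: C6-C4 joins the carbon of the diazo compound to the substituted alkene carbon, and N7-C5 joins the terminal nitrogen to the methylene end. C4-C5 drops to a single bond, and so does C6-N3. N3 and N7 are drawn with a double bond on both sides of the arrow, and the product carries no formal charges.

As a convention, unless something else is named, barriers are counted from the complex of the two partners and given in electronic energy, in the gas phase, at B3LYP-D3(BJ)/def2-SVP. Likewise, the bond orders are of Wiberg's kind, in the IAO basis.

Along the path, the pairs to watch are C6 with C4 and N7 with C5: 4% of the way along the stretch of the path in which the bonds change, the electronic energy at B3LYP-D3(BJ)/def2-SVP in the gas phase lies 10.0 kcal/mol above the complex of the two partners; C6-C4 measures 2.71 Å (bond order 0.06), N7-C5 measures 2.59 Å (0.06).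

Where does the transition state lie? The transition state is reached at 41% of the stretch of the path in which the bonds change.

How far have the bond changes come at that transition state? Judged by how far the bond changes have come at the transition state, 34% on average (under 40% early, over 60% late), the transition state is early; the per cent of the stretch says where it lies on the way, which is another measure.

How high does the path climb? The calculation gives a barrier of 19.1 kcal/mol above the complex of the two partners, in electronic energy at B3LYP-D3(BJ)/def2-SVP in the gas phase. Beside it stands a barrier of 21.6 kcal/mol above the complex of the two partners, in electronic energy at ωB97M-V/def2-TZVP//B3LYP-D3(BJ)/def2-SVP in the gas phase.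

The path runs in one stage.

The same two pairs, C6 with C4 and N7 with C5, can be read again at a point beyond the transition state: 96% of the way along the stretch of the path in which the bonds change, the electronic energy at B3LYP-D3(BJ)/def2-SVP in the gas phase lies 16.8 kcal/mol below the complex of the two partners; C6-C4 measures 1.69 Å (bond order 0.90), N7-C5 measures 1.64 Å (0.91).

The path goes on beyond the point at 96% of that stretch: the energy there is still 10.5 kcal/mol above the minimum at the product end of the path. For the step as a whole, the computed figure is a reaction energy of -27.3 kcal/mol between the minima at the two ends of the path, in electronic energy at B3LYP-D3(BJ)/def2-SVP in the gas phase. With the geometries unchanged, a better level, ωB97M-V/def2-TZVP, gives this step a reaction energy of -34.9 kcal/mol.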